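We start at the board with what the drawing gives us. The reacting atoms of the dipole `[CH:2]#[N+:3][CH2-:5]` are C2 and C5, both joined to N3, and each carries hydrogen alone. The alkene `N#CC[CH:9]=[CH2:7]` offers its double bond C7-C9: C7 is a bare methylene end, and C9 bears the cyanomethyl group. Written out, the cyanomethyl member runs `[CH:2]#[N+:3][CH2-:5].N#CC[CH:9]=[CH2:7]>>N#CC[C@@H:9]1[CH2:5][N:3]=[CH:2][CH2:7]1`. We see that C2-C7 forms, C5-C9 forms, C2-N3 drops from a triple to a double bond, and C7-C9 drops to a single bond.

Now we make the one change. The methoxycarbonyl member keeps the same dipole and takes the alkene `[CH2:7]=[CH:9]C(=O)OC`. The change sits on C9, an atom that gains a bond. In the cyanomethyl member a methylene stands between C9 and the cyano group; in the methoxycarbonyl member the carbonyl carbon is bonded to C9 directly.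

Before any number, let us hear a forecaster who worked from the structures. The forecaster reasoned that this dipole would be nucleophilic. It reasoned that such a dipole would react best with an alkene whose empty orbital had been pulled down by an electron-withdrawing group. The forecaster expected the ester to do this through conjugation with the double bond. The forecaster expected the cyano group to act only by a weak inductive pull across the methylene, and it judged that alkene close to an ordinary terminal one. The forecaster concluded that the methoxycarbonyl member would have the clearly lower barrier, and it named a size for the gap.

Unless something else is named, barriers are counted from the separated molecules and given in electronic energy, in the gas phase, at ωB97M-V/def2-TZVP//B3LYP-D3(BJ)/def2-SVP. On the order of the two members, the blind forecast that the methoxycarbonyl member would have the lower barrier holds: the barrier in electronic energy above the separated molecules at ωB97M-V/def2-TZVP//B3LYP-D3(BJ)/def2-SVP in the gas phase for the cyanomethyl member, 5.9 kcal/mol, is higher than that for the methoxycarbonyl member, 0.4 kcal/mol. The blind forecast of 4.0 kcal/mol for the gap by which the methoxycarbonyl member would lie below the other, both barriers taken in electronic energy above the separated molecules at ωB97M-V/def2-TZVP//B3LYP-D3(BJ)/def2-SVP in the gas phase, came out 1.5 kcal/mol too small, which counts as a hit. Stated from one member to the other, the barrier in electronic energy above the separated molecules at ωB97M-V/def2-TZVP//B3LYP-D3(BJ)/def2-SVP in the gas phase of the methoxycarbonyl member lies 5.5 kcal/mol below that of the cyanomethyl member.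

Now we go to the two transition states and take the forming bonds one at a time. By bond order is meant the Wiberg bond order in the IAO basis, at B3LYP-D3(BJ)/def2-SVP. The group stands on C9, and the bond at that atom comes up now. For C5-C9, the share of its change in bond order that C5-C9 has made at the transition state of the cyanomethyl member, 24%, is larger than that at the transition state of the methoxycarbonyl member, 15%. Then we walk over to C7, which carries no group: the share of its change in bond order that C2-C7 has made at the transition state of the cyanomethyl member, 26%, and that at the transition state of the methoxycarbonyl member, 24%, are about the same. Inside the cyanomethyl member, C2-C7 and C5-C9 are about equally far along at the transition state of the cyanomethyl member.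

How evenly do the two forming bonds move in each member? The synchronicity at the transition state of the cyanomethyl member, 0.95, is larger than that at the transition state of the methoxycarbonyl member, 0.75. And how much of the road has been travelled overall? On average the two forming bonds stand at 25% of their change in bond order at the transition state of the cyanomethyl member, while on average the two forming bonds stand at 20% of their change in bond order at the transition state of the methoxycarbonyl member. The transition state is early in both members.

Where does the step end? Both members close a five-membered ring, drawn for the cyanomethyl member as `N#CC[C@H]1CC=NC1`. The reaction energy in electronic energy between the separate, relaxed molecules of the two sides at ωB97M-V/def2-TZVP//B3LYP-D3(BJ)/def2-SVP in the gas phase for the cyanomethyl member, -76.9 kcal/mol, and that for the methoxycarbonyl member, -76.4 kcal/mol, are about the same. One more pair of barriers comes from the method used for the geometries: the barrier in electronic energy above the separated molecules at B3LYP-D3(BJ)/def2-SVP in the gas phase for the methoxycarbonyl member, -2.3 kcal/mol, is lower than that for the cyanomethyl member, 3.2 kcal/mol.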